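In the step `Br[C:5]([CH:8]=[CH2:3])=[CH2:9].C1CC1[CH:7]=[O:6]>>Br[C:5]1=[CH:8][CH2:3][C@@H:7](C2CC2)[O:6][CH2:9]1`, which bonds change between which labelled atoms, and what barrier does the calculation give?

The ring of reacting atoms at the saddle point has six members, C3, C8, C5, C9, O6 and C7, and its shape is exo, with cyclopropyl as the reference group. As drawn, from left to right, this step is a hetero-Diels-Alder reaction of a diene with a heterodienophile. The diene `[CH2:3]=[CH:8][C:5](=[CH2:9])Br` is a butadiene with bromine on the inner carbon C5; its two ends are the methylene carbons C3 and C9, and C8, bearing one hydrogen, links C3 to C5. The heterodienophile `[O:6]=[CH:7]C1CC1` is an aldehyde whose carbonyl carbon C7 bears the cyclopropyl group and one hydrogen, with O6 as its oxygen. Two bonds form: C3-C7 joins one diene end to the carbonyl carbon, and C9-O6 joins the other end to the oxygen. C7-O6 drops to a single bond, C3-C8 and C5-C9 each drop to a single bond, and C8-C5 rises to a double bond. In the product `Br[C:5]1=[CH:8][CH2:3][C@@H:7](C2CC2)[O:6][CH2:9]1` the new ring has six members, one of them oxygen; C5 bears bromine on the ring's double bond, and C7, now a stereocentre, bears the cyclopropyl group, one hydrogen and O6.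

In this class two molecules meet at the saddle point; its barriers here are measured from the separated molecules, at B3LYP-D3(BJ)/def2-SVP, gas phase, on that level's own geometries and harmonic frequencies. No vibration is ever at rest; what all of them keep at absolute zero is the zero-point energy, and its change enters the barrier. The electronic barrier of this step, 26.0 kcal/mol, becomes 27.7 kcal/mol with zero-point energy: the correction amounts to +1.7 kcal/mol. The class is counted over 630 steps: their median correction is +2.0 kcal/mol, and four in five of them fall between +1.4 kcal/mol and +2.5 kcal/mol; the step told here lies inside that range. With 2.0 kcal/mol added, the electronic barrier met the barrier with zero-point energy within 0.6 kcal/mol in at least four of five counted steps; the same serves for a further step of the class. This step's own sum, 28.0 kcal/mol, misses the computed 27.7 kcal/mol by 0.3 kcal/mol: inside the margin.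

How often such an estimate holds was counted on some computed cases of the class; for further cases it may hold less often.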